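What could the forecaster see? Two structures, the bonds that change, the level, the medium and the question asked. What it could not see was any number from the calculation: no energy, no distance, no bond order. So the first thing to pin down is what the drawing itself settles.

The reaction as drawn is `[CH2:6]=[N+:2]=[N-:9].O=[N+]([O-])c1cccc([C:5]#[CH:8])c1>>O=[N+]([O-])c1cccc([C:5]2=[CH:8][N:9]=[N:2][CH2:6]2)c1`. As drawn, from left to right, this step is a 1,3-dipolar cycloaddition of a diazo compound to an alkyne. Partner A is `[CH2:6]=[N+:2]=[N-:9]`, which bears N2, C6 and N9, and partner B is `[CH:8]#[C:5]c1cccc([N+](=O)[O-])c1`, which bears C5 and C8. Partner A has C6 and N9 at its two ends, with N2 in the middle. Partner B carries its alkyne on C5 of the chain, with C8 as the terminal alkyne carbon, and the nitro group stands meta to the alkyne on the ring. The drawn product has a five-membered ring of C5, C8, N9, N2 and C6, so the new bonds C6-C5 and N9-C8 close it. The drawing says nothing about how high the barrier is or what the transition state looks like.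

The forecaster reasoned that the nitro group would draw electrons out of the ring and the alkyne, and it thought that this would lower the empty orbital of partner B. The forecaster expected the filled orbital of partner A, largest on C6, to pair with that empty orbital. The forecaster judged that the empty orbital should be largest on C8, so that the better pairing would put C6 on C8. The forecaster reasoned that bonding C6 to C5 would cost orbital matching and would therefore push the barrier up. The forecaster assumed that the carbon end of partner A would be the more nucleophilic end. C6-C5 should therefore be the shorter forming bond at the transition state, with N9-C8 lagging behind it. The step should release a great deal of energy. The forecaster concluded that the transition state should therefore be early, with long forming bonds.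

Now the calculation, one question at a time. Does anything sit between the two sides? The path has a single stage, with a single imaginary frequency of 459i cm-1 at its saddle point.

How high is that saddle point? The yardstick has to be fixed before any figure can mean something: what follows is electronic energy at ωB97M-V/def2-TZVP on geometries from B3LYP-D3(BJ)/def2-SVP in the gas phase wherever nothing else is named, with each barrier counted from the separated molecules. A first figure comes as a barrier of 13.7 kcal/mol in electronic energy above the separated molecules at B3LYP-D3(BJ)/def2-SVP in the gas phase. The figure to weigh is a barrier of 16.9 kcal/mol in electronic energy above the separated molecules at ωB97M-V/def2-TZVP//B3LYP-D3(BJ)/def2-SVP in the gas phase. The blind forecast of 19.0 kcal/mol for the barrier in electronic energy above the separated molecules at ωB97M-V/def2-TZVP//B3LYP-D3(BJ)/def2-SVP in the gas phase was 2.1 kcal/mol too high.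

What is spent on the way up? Both partners must be deformed before they can bond, and the electronic distortion energy of partner A at B3LYP-D3(BJ)/def2-SVP in the gas phase, 16.4 kcal/mol, is larger than that of partner B, 11.7 kcal/mol. Against that cost stands an electronic interaction energy of -14.3 kcal/mol between the two distorted partners at the transition state at B3LYP-D3(BJ)/def2-SVP in the gas phase. And what waits at the other end? The step as a whole comes with a reaction energy in electronic energy between the separate, relaxed molecules of the two sides at ωB97M-V/def2-TZVP//B3LYP-D3(BJ)/def2-SVP in the gas phase that comes to -56.5 kcal/mol.

Next comes the geometry of the saddle point, one new bond at a time. What separates the two carbons that must join? The optimised structure has a C6-C5 distance of 2.27 Å at the transition state. The forecast of 2.25 Å for C6-C5 was 0.02 Å too short, which counts as a hit. Across the nitrogen-carbon gap the computed structure shows an N9-C8 distance of 2.29 Å. The forecast of 2.55 Å for N9-C8 was 0.26 Å too long. What should those distances be measured against? The finished ring offers a C6-C5 distance of 1.50 Å at the product end of the path and an N9-C8 distance of 1.42 Å.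

How much bonding do the distances carry? A defined measure has to say, and here bond orders are Wiberg bond orders in the IAO basis and charges are IAO charges, at B3LYP-D3(BJ)/def2-SVP. The bond order of C6-C5 at the transition state, 0.30, and that of N9-C8, 0.27, are about the same. The bonds that give way along the path show a C6-N2 bond order of 1.33 at the transition state, a C5-C8 bond order of 2.51 and an N2-N9 bond order of 2.30. In the motion over the barrier, C6-C5 makes up 63% of the stretching of the two forming bonds in the imaginary mode, and N9-C8 makes up 37% of the stretching of the two forming bonds in the imaginary mode. Set against the full change from one end of the path to the other, C6-C5 has made 30% of its change in bond order at the transition state, and N9-C8 has made 24% of its change in bond order. The two forming bonds have made 27% of their change in bond order on average. Where, then, does the saddle point lie along the path? The blind forecast that the transition state would be early holds: the saddle point is early.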